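Consider the rearrangement `[H]/N=[CH:3]\[NH:1][C@H:6]1C[NH:5]1>>[H]/N=[CH:3]\[NH:5]C/[CH:6]=[N:1]/[H]`, in which one molecule gives one molecule. How high is the barrier, and where between reactant and product does the transition state stand? On the convention of the answer: the level is B3LYP-D3/TZVP in the gas phase and the energies are given in electronic energy, unless something else is named; a barrier is counted from the reactant as the data set optimised it on its own. The RGD1 data set reports no path followed from this saddle point at a DFT level; it assigned the saddle point to this reaction with a trained classifier; the energies, at B3LYP-D3/TZVP, are the set's own, and the bond orders and charges are ours, at B3LYP-D3(BJ)/def2-SVP on the set's geometries. The data set lists this step in the opposite direction: the side told here as the reactant is the one that it lists as the product, and the barrier told here is counted from the data set's own energies of the saddle point and of that side.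

The solution begins with the drawn structures. In the reactant, C6 is a carbon of a three-membered ring that also holds N5 and a methylene group. C6 carries the exocyclic nitrogen N1, and N1 is bonded to C3, the carbon that bears the imine nitrogen. In the product the three-membered ring is gone. C3 sits on N5, N5 keeps its methylene neighbour, and C6 is joined to N1 by a double bond. Comparing the two pictures gives the list of changes. N5-C6 breaks. C3-N1 breaks. N5-C3 forms. C6-N1 rises to a double bond. The four reacting atoms N1, C3, N5 and C6 form a ring of four atoms at the transition state.

What would one expect from the structures alone? The forecaster reasoned that N5 has a lone pair available for attack and that C3 should be electrophilic because it carries two nitrogens. The forecaster argued that a four-atom arrangement with three bonds reorganising at once should be costly. It reasoned that the good match between the attacking nitrogen and the attacked carbon should keep the cost below that of a purely thermal shift. On geometry, the forecaster pictured the new bond to C3 as fairly advanced, because it thought that this addition should trigger the other changes. The forecaster thought that the ring bond would be only partly stretched.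

The energies come next. The calculation gives a barrier of 64.0 kcal/mol in electronic energy at B3LYP-D3/TZVP in the gas phase (above the reactant as the data set optimised it on its own). On the height of the barrier: the blind forecast of 38.0 kcal/mol for the barrier in electronic energy at B3LYP-D3/TZVP in the gas phase (above the reactant as the data set optimised it on its own) was 26.0 kcal/mol too low. For the balance between the two sides the calculation gives a reaction energy of -15.9 kcal/mol in electronic energy at B3LYP-D3/TZVP in the gas phase (between the molecules of the two sides, each as the data set optimised it on its own). For the back reaction the calculation gives a reverse barrier of 79.9 kcal/mol in electronic energy at B3LYP-D3/TZVP in the gas phase (above the product as the data set optimised it on its own).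

The geometry of the four-atom ring is the second question. The calculated saddle point shows 1.66 Å for N5-C6 and 1.83 Å for C3-N1 and 1.72 Å for N5-C3 at the transition state. On the ring bond: the forecast of 1.80 Å for N5-C6 was 0.14 Å too long, which counts as a hit. On the new bond: the forecast of 1.90 Å for N5-C3 was 0.18 Å too long. Of the two bonds at C3, C3-N1 at the transition state, 1.83 Å, is longer than N5-C3, 1.72 Å.

How far each bond has changed needs a measure: bond orders are Wiberg bond orders in the IAO basis and charges are IAO charges, at B3LYP-D3(BJ)/def2-SVP on the data set's geometries. For the exchange at C3, C3-N1 has made 52% of its change in bond order at the transition state, and N5-C3 has made 52% of its change in bond order. C3-N1 and N5-C3 are about equally far along at the transition state. For the ring bond, N5-C6 has made 31% of its change in bond order at the transition state. The bond that becomes the imine shows a C6-N1 bond order of 1.26. The charges on the two nitrogens are a charge of -0.51 e on N1 and a charge of -0.33 e on N5. Over the whole set, the three forming and breaking bonds have made 45% of their change in bond order on average. On the position of the transition state: the saddle point is central.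

The answer: a barrier of 64.0 kcal/mol in electronic energy at B3LYP-D3/TZVP in the gas phase (above the reactant as the data set optimised it on its own); a central transition state.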